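Which barrier does the step `C=[CH:1][N:2](C)[CH:3](O)[OH:9]>>C/[N:2]=[CH:3]/O.C=[CH:1][OH:9]` have in two kinds of calculation, where does it stand in its class, and what is to be allowed for on a next step of that class?

The reactant `C=[CH:1][N:2](C)[CH:3](O)[OH:9]` is one neutral, open-chain molecule built around the nitrogen N2, which carries three carbon groups and no hydrogen. The first is a vinyl group, attached through C1; C1 bears one hydrogen and is double-bonded to an unlabelled methylene end. The second is an unlabelled methyl group. The third is C3, a saturated carbon that bears one hydrogen and two hydroxyl groups. One of these hydroxyl groups holds the labelled oxygen O9; the other has no label and stays on C3 in the step. The step turns this one molecule into two, `C/N=C/O` and `C=CO`.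

Its class: steps of two public data sets, computed anew, in which bonds between the same elements form, break and change their order in the same pattern.

The reactant holds the chain C1, N2, C3, O9, and O9 has no bond to C1 as drawn. The new bond is C1-O9: O9, with its hydrogen, passes from C3 to C1. N2-C1 breaks and C3-O9 breaks in the same step, which parts the vinyl group from the nitrogen and takes one hydroxyl group from C3. C3-N2 rises to a double bond. At the saddle point the reacting atoms C1, N2, C3 and O9 form a ring of four atoms. The new double bond makes an imine, in which N2 bears the methyl group and C3 bears its hydrogen and the remaining hydroxyl group. C1 now bears O9 as the hydroxyl group of vinyl alcohol, beside its unchanged double bond to the methylene end.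

Barriers from the minimum at the reactant end of the path, in electronic energy, in the gas phase, on geometries optimised at B3LYP-D3(BJ)/def2-SVP. From M06-2X/def2-TZVP to ωB97M-V/def2-TZVP this step's barrier goes from 83.1 kcal/mol to 80.1 kcal/mol: by -3.0 kcal/mol. Over 143 steps of the class, computed alike, that change has a median of -3.2 kcal/mol; its middle eight tenths run from -3.8 kcal/mol to -2.0 kcal/mol: this step lies inside that span. What to allow for on a next step of this class computed alike: 1.2 kcal/mol around the barrier at M06-2X/def2-TZVP with the class's median added, as in eight of ten or more of these steps. On this step itself 83.1 kcal/mol with the median added gives 79.9 kcal/mol, 0.2 kcal/mol from the 80.1 kcal/mol at ωB97M-V/def2-TZVP: within that allowance; without the median added the miss is 3.0 kcal/mol; this step is one of the 143 steps counted.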